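Student: When propene meets this small ring, what actually happens to the bonds, and where along the way does the energy peak?

Tutor: Let us begin with what the drawings show. One partner is `N[CH:5]1N[C:2]1(O)[OH:6]`, a three-membered ring made of C5, a nitrogen and C2. C5 carries an amino group and one hydrogen. C2 carries two hydroxyl groups, and one of these is O6 with its hydrogen H6. The other partner is `C[CH:3]=[CH2:1]`, whose double bond joins the methylene end C1 to C3, the carbon that bears the methyl group. The product is `C[CH:3]([CH3:1])[CH:5](N)N[C:2](O)=[O:6]`.

Now compare the two sides. H6 leaves oxygen and ends up on carbon: O6-H6 breaks and C1-H6 forms. The alkene carbon C3 is attached to the ring carbon: C5-C3 forms. In the small ring, C5-C2 breaks. The nitrogen stays bonded to both carbons, and the ring is open in the product. C2-O6 rises to a double bond, and C3-C1 drops to a single bond. Count the reacting atoms around, C1, H6, O6, C2, C5 and C3, and you have a ring of six atoms at the transition state.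

That leaves questions that the drawings cannot answer. How high is the barrier? Where on the path does the transition state lie? Does the new carbon-carbon bond change along with the hydrogen transfer, or apart from it?

Two conventions are needed to follow the path. On the bonds, by bond order is meant the Wiberg bond order in the IAO basis, by charge the IAO charge. On the energies, energies are given in electronic energy at B3LYP-D3(BJ)/def2-SVP in the gas phase, unless something else is named, and a barrier is counted from the complex of the two partners.

Start at the reactant end and look at where H6 stands between O6 and C1, and at the distance between C5 and C3. The calculation finds that 2% into the stretch of the path in which the bonds change, the electronic energy at B3LYP-D3(BJ)/def2-SVP in the gas phase stands at 20.7 kcal/mol above the complex of the two partners; C1-H6 is 1.74 Å long (bond order 0.10), C5-C3 is 2.64 Å long (0.02), O6-H6 is 1.00 Å long (0.75), C5-C2 is 1.54 Å long (0.88).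

Next comes the top of the profile. According to the calculation, the transition state comes at 25% of the stretch of the path in which the bonds change. The climb to it comes out as a 41.6 kcal/mol barrier in electronic energy above the complex of the two partners at B3LYP-D3(BJ)/def2-SVP in the gas phase. A second method applied to the same geometries gives a 48.8 kcal/mol barrier in electronic energy above the complex of the two partners at ωB97M-V/def2-TZVP//B3LYP-D3(BJ)/def2-SVP in the gas phase.

How do the hydrogen transfer and the carbon-carbon bond stand relative to each other? The calculation finds that along the path C5-C3 lags behind C1-H6. For each of the two by itself, C1-H6 reaches half of its change at 21% of the stretch of the path in which the bonds change, and C5-C3 reaches half of its change at 43% of that stretch.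

Finally, go to the product end. Look again at the same four bonds, above all at the gap between C5 and C2 where the small ring used to be closed, and at the contact between C5 and C3. The calculation shows that 96% into the stretch of the path in which the bonds change, the electronic energy at B3LYP-D3(BJ)/def2-SVP in the gas phase stands at -8.7 kcal/mol above the complex of the two partners; C1-H6 is 1.10 Å long (bond order 0.93), C5-C3 is 1.94 Å long (0.86), O6-H6 is 1.98 Å long (0.02), C5-C2 is 2.17 Å long (0.05).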